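The bonds to be made and broken are read from the labelled reaction `COC(=O)[C:2](/[CH:8]=[N:7]/C[Si](C)(C)C)=[N+:6]=[N-:3]>>COC(=O)[c:2]1[cH:8][n:7](C[Si](C)(C)C)[n:3][n:6]1`. As drawn, from left to right, this step is a ring closure of an alpha-diazoimine to a 1,2,3-triazole. The one bond to be made is N7-N3, and no pair of bonded atoms comes apart. In the reactant `COC(=O)[C:2](/[CH:8]=[N:7]/C[Si](C)(C)C)=[N+:6]=[N-:3]`, C2 carries the methyl ester group and is joined to C8 by a single bond and to N6 by a double bond. N6 is the central atom of the diazo group, with a formal positive charge, and N3 is its terminal atom, with a formal negative charge and one bonded neighbour. C8 bears one hydrogen and is double-bonded to the imine nitrogen N7, which carries a trimethylsilylmethyl group. The atoms N3, N6, C2, C8 and N7 form an open chain, and the new bond joins its two ends. C8-C2 rises to a double bond, and N7-C8 and C2-N6 drop to single bonds. In the product `COC(=O)[c:2]1[cH:8][n:7](C[Si](C)(C)C)[n:3][n:6]1`, a five-membered ring runs through C2, C8, N7, N3 and N6, and the drawing carries no formal charges. Barriers are told in electronic energy, at B3LYP-D3(BJ)/def2-SVP; nothing was optimised in a solvent model: the gas-phase geometries are kept, and the energy in such a model is computed on them as they are; as its zero a barrier has the reactant at its lowest located minimum. For this step a barrier of 6.5 kcal/mol in a conductor-like polarizable continuum model of acetonitrile stands beside one of 5.9 kcal/mol in the SMD (solvation model based on density) continuum model of acetonitrile, and the shift is -0.6 kcal/mol. With 92 steps of this class counted, this change of model moves the barrier by -0.6 kcal/mol in the median; -0.7 kcal/mol to -0.4 kcal/mol covers eight of ten steps; this step is one of the counted; it lies within that span. Should a further step of the class come up, the barrier in the conductor-like model of acetonitrile less 0.6 kcal/mol serves as the estimate of the one in the SMD model of acetonitrile; that estimate has a margin of 0.2 kcal/mol, the farthest that the span runs from its median; such a margin leaves each model's own error aside. For the step at hand, 6.5 kcal/mol less 0.6 kcal/mol gives 5.9 kcal/mol, the very value computed in the SMD model of acetonitrile, to the tenth; without the 0.6 kcal/mol of the rule the gap is 0.6 kcal/mol.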